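In the reactant `C/[N:9]=[C:6](/C)[C:4](C)=[C:5]=N` an imine and a cumulated carbon-nitrogen unit share one short chain. N9 bears a methyl group and is doubly bonded to C6, which carries a methyl group of its own. C6 is singly bonded to C4, again methyl-substituted, and C4 is doubly bonded to C5, the central carbon of the cumulene, whose far end is a nitrogen with one hydrogen. The product `[H]/N=[C:5]1\[N:9](C)[C:6](C)=[C:4]1C` is a ring of four atoms, N9, C6, C4 and C5, with the imine nitrogen left outside the ring on C5. As drawn, N9-C5 forms, C6-C4 rises to a double bond, and both C4-C5 and C6-N9 are single bonds in the product.

From the structures alone, a forecaster reasoned that the closure could be seen as an attack of the lone pair on N9 at the cumulene carbon C5. It reasoned that such an attack would spare the chain the twisting of a true four-electron ring closure, so that the barrier should stay down. Against this, the forecaster thought that the small ring with its methyl groups would cost energy as the new bond is made. Weighing the two, it expected a transition state midway along the bond-forming coordinate. It also expected a single passage with no intermediate.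

Two conventions are needed to follow the path: the bond orders are of Wiberg's kind, in the IAO basis and the charges are IAO charges. Further, energies are given in electronic energy at B3LYP-D3(BJ)/def2-SVP in the gas phase, unless something else is named, and a barrier is counted from the minimum at the reactant end of the path.

The place to look at the start of the bond-changing stretch is the gap between N9 and C5, the two ends of the chain that must meet. The calculation gives the following position: 1% into the stretch of the path in which the bonds change, the electronic energy at B3LYP-D3(BJ)/def2-SVP in the gas phase stands at 22.8 kcal/mol above the minimum at the reactant end of the path; N9-C5 is 2.48 Å long (bond order 0.10).

What comes next is the top of the profile. The calculation places there a 35.9 kcal/mol barrier in electronic energy above the minimum at the reactant end of the path at B3LYP-D3(BJ)/def2-SVP in the gas phase. A single-point treatment on the same geometries gives a 38.1 kcal/mol barrier in electronic energy above the minimum at the reactant end of the path at ωB97M-V/def2-TZVP//B3LYP-D3(BJ)/def2-SVP in the gas phase. On the height of the barrier, the blind forecast of 21.0 kcal/mol for the barrier in electronic energy above the minimum at the reactant end of the path at B3LYP-D3(BJ)/def2-SVP in the gas phase came out 14.9 kcal/mol too low.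

Where on the path does this top lie? According to the calculation, the transition state lies at 37% of the stretch of the path in which the bonds change. For the one bond that is made, N9-C5 is half changed at 47% of that stretch. On the position of the transition state, the blind forecast that the transition state would be central does not hold: judged by how far the bond changes have come, the transition state is early.

Beyond the top, the quantity to watch remains the N9-C5 distance, now within a closed ring of four atoms. At the end of the stretch the calculation gives this state of the ring: 100% into the stretch of the path in which the bonds change, the electronic energy at B3LYP-D3(BJ)/def2-SVP in the gas phase stands at 8.4 kcal/mol above the minimum at the reactant end of the path; N9-C5 is 1.52 Å long (bond order 0.91).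

What remains is the question of how many stages the profile has between these two ends. On the shape of the path, the blind forecast that the path would run in one stage holds: the path has a single stage.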